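What did the forecaster have in front of it? It could see the structures, the bonds that change, the level, the medium and the question asked, and it could see no number of the calculation. We put the same drawing on the board and stand where it stood: `COC(=O)C[N+:6](=[CH2:9])[O-:5].CC[C:1](C)=[CH2:8]>>CC[C@@:1]1(C)[O:5][N:6](CC(=O)OC)[CH2:9][CH2:8]1`

As drawn, from left to right, this step is a 1,3-dipolar cycloaddition of a nitrone to an alkene. Partner A is `[CH2:9]=[N+:6]([O-:5])CC(=O)OC`, which bears O5, N6 and C9, and partner B is `[CH2:8]=[C:1](C)CC`, which bears C1 and C8.

Let us read the drawing slowly. In partner A, N6 stands between O5 and C9. N6 carries a formal positive charge and O5 a formal negative one, and a methylene bearing the ester group hangs on N6. In partner B, C8 is a bare methylene end, doubly bonded to C1, and C1 carries a methyl and an ethyl. Two bonds form, C9-C8 and O5-C1. They close a five-membered ring of C1, O5, N6, C9 and C8. C9-N6 drops to a single bond and C8-C1 drops to a single bond.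

Here is how the forecaster reasoned. The forecaster expected the two new bonds to be unequal at the saddle point, with C8 a bare methylene and C1 bearing two alkyl groups. It reasoned that C9-C8 would be well formed by then. It expected O5-C1 to stay long, since a carbon bearing two alkyl groups should resist the new bond and should need it less once it holds positive character. It concluded that a transition state with C9-C8 fairly formed and O5-C1 still long should be central. The forecaster reasoned that a plain alkene would fix the climb and that the carbon turning quaternary at C1 would add a further cost.

Now we turn to the calculation. The path runs in one stage. We begin with the bond at the methylene end. The optimised structure has C9-C8 measuring 2.20 Å at the transition state, and the forecast of 2.20 Å for C9-C8 was exactly right, which counts as a hit. Moving to the oxygen end, the same structure has O5-C1 measuring 2.22 Å. The forecast of 2.40 Å for O5-C1 was 0.18 Å too long. To give those two distances a yardstick, we write beside them C9-C8 measuring 1.53 Å at the product end of the path and O5-C1 measuring 1.47 Å.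

Next we bring in a second measure: bond orders are Wiberg bond orders in the IAO basis and charges are IAO charges, at B3LYP-D3(BJ)/def2-SVP. The two forming bonds stand at a C9-C8 bond order of 0.38 at the transition state and an O5-C1 bond order of 0.27. On the partners' own framework we read a C9-N6 bond order of 1.38, a C8-C1 bond order of 1.53 and an N6-O5 bond order of 1.20. C9-C8 has made 38% of its change in bond order, and O5-C1 has made 30% of its change in bond order. Where does that leave the saddle point as a whole? On average the two forming bonds stand at 34% of their change in bond order, and the blind forecast that the transition state would be central does not hold: this is an early transition state. What crosses between the partners at that point? Partner A has taken up 0.03 e of charge at the transition state, and partner B has given up 0.03 e of charge at the transition state.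

We come to energies now, and we fix the convention on the board: unless something else is named, an energy here is an enthalpy at ωB97M-V/def2-TZVP on geometries from B3LYP-D3(BJ)/def2-SVP in the gas phase and a barrier is counted from the complex of the two partners. Pulling the saddle point apart into its two partners, we find what bending each one costs: the electronic distortion energy of partner B at B3LYP-D3(BJ)/def2-SVP in the gas phase, 8.0 kcal/mol, is smaller than that of partner A, 13.2 kcal/mol. Against those costs stands an electronic interaction energy of -15.8 kcal/mol between the two distorted partners at the transition state at B3LYP-D3(BJ)/def2-SVP in the gas phase. Over the path from end to end, we write down a reaction energy of -32.0 kcal/mol in enthalpy between the minima at the two ends of the path at ωB97M-V/def2-TZVP//B3LYP-D3(BJ)/def2-SVP in the gas phase. Last on the board goes the height of the saddle point, where the calculation gives a 15.0 kcal/mol barrier in enthalpy above the complex of the two partners at ωB97M-V/def2-TZVP//B3LYP-D3(BJ)/def2-SVP in the gas phase. The blind forecast of 17.0 kcal/mol for the barrier in enthalpy above the complex of the two partners at ωB97M-V/def2-TZVP//B3LYP-D3(BJ)/def2-SVP in the gas phase was 2.0 kcal/mol too high, which counts as a hit.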